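`C[C:8]#[N+:2][N-:6]/[C:3](C)=[C:1](/C1OCCO1)[CH3:4]`

The bonds to be made and broken are H4-C8 and H4-C4, in this reaction: `C[C:8]#[N+:2][N-:6]/[C:3](C)=[C:1](/C1OCCO1)[CH3:4]>>C/[CH:8]=[N:2]/[N:6]=[C:3](/C)[C:1](C1OCCO1)=[CH2:4]`.

The step drawn here, read from left to right, is a [1,6] shift of hydrogen from a methyl group, cis to the dipole on the far carbon of the vinyl group, to the nitrile carbon of an N-vinyl nitrile imine, giving an azine. This shift is one of two rival steps of this nitrile imine, and this calculation does not show it to beat the other, ring closure to a 4H-pyrazole.

What does the reactant hold? Its reacting chain runs from C8 through N2, N6 and C3 to C1. C8 carries a methyl group and a triple bond to N2, which bears the positive formal charge. N6 bears the negative formal charge and is joined to C3, and C3 carries another methyl group and a double bond to C1.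

What stands on C1? It bears C4, the methyl carbon that holds H4, and a five-membered dioxolane ring attached through the carbon between its two oxygens.

What is new in the azine? C8 now bears the former H4 beside its methyl group, and N2-C8 is drawn double. C4 is a methylene end: C4-C1 rises to a double bond. C3-N6 rises to a double bond and C1-C3 drops to a single bond. Neither nitrogen bears a formal charge.

Gas phase, electronic energies, barriers from the reactant at its lowest located minimum; the geometries come from B3LYP-D3(BJ)/def2-SVP. This step's barrier reads 21.9 kcal/mol at B3LYP-D3(BJ)/def2-SVP and 22.7 kcal/mol at ωB97M-V/def2-TZVP, a move by +0.8 kcal/mol. Eight of ten of the 99 steps of its class computed alike show a move between -0.2 kcal/mol and +2.3 kcal/mol, with a median of +1.3 kcal/mol: this step lies inside that span. In size the class's median move, +1.3 kcal/mol, stays under the allowance, so the allowance matters more; the barrier at ωB97M-V/def2-TZVP of a next step computed alike is estimated by its barrier at B3LYP-D3(BJ)/def2-SVP with the class's median added, give or take 1.5 kcal/mol: of the steps counted, eight of ten or more bear that out. By themselves this step's two barriers differ by 0.8 kcal/mol; with the median added the sum reads 23.2 kcal/mol and misses by 0.5 kcal/mol: within the allowance. This step is one of the 99 steps counted.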